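In the diene `N#C/[CH:2]=[CH:9]\[CH:7]=[CH2:8]` a cyano group sits on the terminal carbon C2, while the other terminus, C8, is an unsubstituted methylene end. In the dienophile `O=C[CH:3]=[CH2:4]` the aldehyde group sits on C3, and C4 is again a methylene end. The product `N#C[C@@H:2]1[CH:9]=[CH:7][CH2:8][CH2:4][C@@H:3]1C=O` is a cyclohexene that carries the cyano group and the aldehyde group on neighbouring ring carbons. C8-C4 and C2-C3 are the two new bonds. C7-C9 rises to a double bond, and each of C8-C7, C9-C2 and C4-C3 drops to a single bond. At the transition state the reacting atoms form a ring of six atoms, in the exo arrangement, with the aldehyde's carbonyl group s-cis to the C4-C3 double bond.

The forecaster reasoned that both partners carry groups that pull electron density away, so that the orbital pairing should be poorer than for the parent diene with the same dienophile. It reasoned further that the exo approach should cost a small amount, and that the cyano group next to C2 should add to the demand. The barrier was therefore expected to lie somewhat above that of the simplest activated cycloadditions. For the reaction energy the forecaster argued that the exchange of two pi bonds for two sigma bonds should release much energy, and that the lost conjugation of both groups should take a small part of it back.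

An energy convention is needed at this point: what follows is electronic energy at ωB97M-V/def2-TZVP on geometries from B3LYP-D3(BJ)/def2-SVP in the gas phase wherever nothing else is named, with each barrier counted from the separated molecules. For this saddle point the calculation gives a 24.0 kcal/mol barrier in electronic energy above the separated molecules at ωB97M-V/def2-TZVP//B3LYP-D3(BJ)/def2-SVP in the gas phase. The blind forecast of 23.0 kcal/mol for the barrier in electronic energy above the separated molecules at ωB97M-V/def2-TZVP//B3LYP-D3(BJ)/def2-SVP in the gas phase lies 1.0 kcal/mol under the calculated value and counts as a hit. On the other side of the saddle point lies a reaction energy of -41.2 kcal/mol in electronic energy between the separate, relaxed molecules of the two sides at ωB97M-V/def2-TZVP//B3LYP-D3(BJ)/def2-SVP in the gas phase. As for the energy of the ring closure, the blind forecast of -36.0 kcal/mol for the reaction energy in electronic energy between the separate, relaxed molecules of the two sides at ωB97M-V/def2-TZVP//B3LYP-D3(BJ)/def2-SVP in the gas phase lies 5.2 kcal/mol over the calculated value.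

The first thing that can be varied is the starting point of the count. With the other zero the same saddle point has a 23.6 kcal/mol barrier in electronic energy above the complex of the two partners at ωB97M-V/def2-TZVP//B3LYP-D3(BJ)/def2-SVP in the gas phase. At the level of the geometry itself, counted from the complex of the two partners the barrier in electronic energy at B3LYP-D3(BJ)/def2-SVP in the gas phase is 1.4 kcal/mol higher than counted from the separated molecules. One caution: in a basis of this size each partner borrows the other's basis functions once the two are close, which lowers the complex and the transition state by a few kcal/mol against the separated molecules (basis-set superposition).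

The second is the level of theory: keeping the structures of the saddle point and of the minima on both sides as B3LYP-D3(BJ)/def2-SVP gave them, the barrier in electronic energy above the separated molecules in the gas phase is 16.0 kcal/mol at B3LYP-D3(BJ)/def2-SVP, 20.3 kcal/mol at B3LYP-D3(BJ)/def2-TZVP, 24.4 kcal/mol at ωB97X-D/def2-TZVP and 24.0 kcal/mol at ωB97M-V/def2-TZVP. Against the geometry's own level, going from B3LYP-D3(BJ)/def2-SVP to B3LYP-D3(BJ)/def2-TZVP//B3LYP-D3(BJ)/def2-SVP, in electronic energy in the gas phase, raises the barrier, counted from the separated molecules, by 4.3 kcal/mol. With the other functional, going from B3LYP-D3(BJ)/def2-SVP to ωB97X-D/def2-TZVP//B3LYP-D3(BJ)/def2-SVP, in electronic energy in the gas phase, raises the barrier, counted from the separated molecules, by 8.3 kcal/mol.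

The medium comes last. For toluene, going from the gas phase to the SMD (solvation model based on density) continuum model of toluene at B3LYP-D3(BJ)/def2-SVP, in electronic energy, moves the barrier, counted from the separated molecules, by 0.2 kcal/mol, which counts as about the same. For acetonitrile, going from the gas phase to the SMD (solvation model based on density) continuum model of acetonitrile at B3LYP-D3(BJ)/def2-SVP, in electronic energy, lowers the barrier, counted from the separated molecules, by 1.3 kcal/mol.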